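Start with the drawing: `FC(F)(F)C(F)(F)[C@H:4]([C:2]#[CH:5])[O:1][CH:7]=[CH2:3]>>FC(F)(F)C(F)(F)[CH:4]=[C:2]=[CH:5][CH2:3][CH:7]=[O:1]`. On the left, C4 is the centre to look at. It holds one hydrogen, a pentafluoroethyl group, the alkyne through C2, and the oxygen O1. The alkyne ends in C5, which carries a hydrogen. O1 is an ether oxygen, and on its other side stands a vinyl group: C7 is the carbon on the oxygen and C3 is the methylene end. Read along the chain and the atoms run C3, C7, O1, C4, C2, C5, with C3 and C5 as its two ends. The pentafluoroethyl group stands on C4, and no bond to it changes.

On the right, the ether link is gone. C4, C2 and C5 make up an allene, with the pentafluoroethyl group still on C4. C5 is joined to the methylene carbon C3, and C3 to C7, which is now an aldehyde carbon with O1 as its carbonyl oxygen. Nothing comes in from outside, and the product is an isomer of the reactant.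

Comparing the two drawings gives the bond changes. One bond forms, C3-C5, and it joins the two ends of the chain. One bond breaks, O1-C4, the link from the oxygen to the carbon with the fluorinated group. At the saddle point the reacting atoms form a ring of six atoms: C3, C7, O1, C4, C2 and C5. What the drawing leaves open is the height of the barrier.

Each number in a solvent rests on single points at the gas-phase geometries, in electronic energy at B3LYP-D3(BJ)/def2-SVP, and is set against the gas phase; the barrier is counted from the minimum at the reactant end of the path; up to 0.5 kcal/mol counts as about the same. The calculation gives a barrier of 25.6 kcal/mol in the gas phase. In the conductor-like model acetonitrile lowers the barrier by 0.3 kcal/mol and toluene lowers it by 0.1 kcal/mol: both count as about the same as in the gas phase. In SMD acetonitrile lowers the barrier by 1.0 kcal/mol and toluene lowers it by 0.9 kcal/mol. The two continuum models part most for toluene: SMD gives a barrier 0.8 kcal/mol lower than the conductor-like model. The charges are IAO charges. The labelled atoms as drawn are the oxygen O1, the alkyne carbons C2 and C5, the vinyl carbons C3 and C7, and C4, the carbon bearing the pentafluoroethyl group: C3-C5 forms, O1-C4 breaks, C7-O1 and C4-C2 each rise to a double bond, C3-C7 drops to a single bond, and C2-C5 goes from triple to double. The labelled atoms bear about as much charge, whatever its sign, at the transition state as at the reactant end of the path: within 0.10 e. Of every 100 of the 8,461 steps computed alike whose labelled atoms bear about as much charge, signs aside, at the transition state, within 0.10 e, acetonitrile in the conductor-like model lowers the barrier in 54, leaves it about the same in 33 and raises it in 13: this step is one of the 33 with about the same barrier; in SMD acetonitrile lowers this step's barrier.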